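Let us begin with what the forecaster has on the board: the structures, the bonds that change, the level, the medium and the question asked, and not one number of the calculation. We write the same step in front of us: `CC[C:1]#[CH:2].Cl[B:5](Cl)[Cl:4]>>CC/[C:1](=[CH:2]/[Cl:4])[B:5](Cl)Cl`. The step drawn here, read from left to right, is a haloboration of an alkyne, boron and the halogen adding to one side over four centres. Partner A is `[CH:2]#[C:1]CC`, which bears C1 and C2, and partner B is `Cl[B:5](Cl)[Cl:4]`, which bears Cl4 and B5.

Let us read the drawing slowly. Partner A carries an ethyl group on C1 and a hydrogen on C2, and a triple bond joins these two carbons. Partner B has three chlorines on boron, and one of them is labelled Cl4. On the right of the arrow, C1 carries B5 and the ethyl group, C2 carries Cl4 and its hydrogen, and a double bond joins the two carbons. B5 keeps the two remaining chlorines. The drawing therefore asks for three changes: C1-B5 forms, C2-Cl4 forms and B5-Cl4 breaks.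

The forecaster reasoned that the pi system of partner A would act as the nucleophile toward the empty orbital on boron. It judged that a potent electrophile meeting an unhindered alkyne should hold the barrier down. It expected positive charge to develop on C2, and it thought the ethyl group on C1 could do little for that charge. That should add somewhat to the barrier. It guessed one figure for the barrier from these two thoughts.

For the geometry, the forecaster reasoned that attack by boron would drive the process. C1-B5 should therefore be well formed at the saddle point. C2-Cl4 should lag, with chlorine delivered from boron to C2 only as positive charge built there. B5-Cl4 should be only partly stretched. It guessed a length for each of the two forming bonds. The forecaster concluded that C1-B5 well formed beside C2-Cl4 partly formed would make the transition state central.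

Now we open the calculation. The optimised saddle point has a single imaginary frequency of 243i cm-1, and the path has a single stage.

Where are the atoms at that point? Let us start with the carbon-boron contact. The path ends at a C1-B5 distance of 1.56 Å at the product end of the path, and the saddle point has a C1-B5 distance of 1.69 Å at the transition state. The forecast of 1.75 Å for C1-B5 came out 0.06 Å too long, which counts as a hit.

Next we look at the carbon-chlorine contact on the terminal carbon. The product end has a C2-Cl4 distance of 1.75 Å at the product end of the path, and the saddle point stands at a C2-Cl4 distance of 2.41 Å at the transition state. The forecast of 2.40 Å for C2-Cl4 came out 0.01 Å too short, which counts as a hit.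

For the bond that breaks, we write down a B5-Cl4 distance of 1.75 Å at the reactant end of the path and a B5-Cl4 distance of 1.94 Å at the transition state.

Distances in ångström are one measure, and we want a second one on the board. By bond order is meant the Wiberg bond order in the IAO basis, by charge the IAO charge, at B3LYP-D3(BJ)/def2-SVP. In these terms the saddle point has a bond order of 0.66 for C1-B5 at the transition state, a bond order of 0.28 for C2-Cl4 and a bond order of 0.80 for B5-Cl4. Between the two carbons we find a bond order of 2.14 for C1-C2.

How far has each bond come? C1-B5 has made 67% of its change in bond order, and C2-Cl4 has made 27% of its change in bond order. B5-Cl4 has made 35% of its change in bond order, and on average the three forming and breaking bonds stand at 43% of their change in bond order. The structure carries a synchronicity of 0.72 at the transition state. Along the path C2-Cl4 lags behind C1-B5, and along the path C2-Cl4 and B5-Cl4 change together. The blind forecast that the transition state would be central holds: the saddle point is central.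

What does the motion across the saddle look like? Of the stretching of the three forming and breaking bonds in the imaginary mode, C2-Cl4 makes up 68%. And what happens to the electrons between the two molecules? Partner A has given up 0.31 e of charge at the transition state, and partner B has taken up 0.31 e of charge at the transition state.

That leaves the energies, so we start a fresh column on the board. Barriers are counted from the separated molecules; unless something else is named they are given in electronic energy, in the gas phase, at ωB97M-V/def2-TZVP//B3LYP-D3(BJ)/def2-SVP. For the step as a whole the calculation gives a reaction energy in electronic energy between the separate, relaxed molecules of the two sides at ωB97M-V/def2-TZVP//B3LYP-D3(BJ)/def2-SVP in the gas phase that comes to -15.2 kcal/mol.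

What does it cost to bring each molecule into its shape at the saddle point? The electronic distortion energy of partner A at B3LYP-D3(BJ)/def2-SVP in the gas phase, 16.3 kcal/mol, is smaller than that of partner B, 29.4 kcal/mol. The 16.3 kcal/mol of electronic energy to distort partner A, the 29.4 kcal/mol of electronic energy to distort partner B and the electronic interaction energy of -32.2 kcal/mol between them add up to the barrier of 13.5 kcal/mol in electronic energy above the separated molecules at B3LYP-D3(BJ)/def2-SVP in the gas phase.

Now for the height of the pass itself, where the calculation arrives at a 17.4 kcal/mol barrier in electronic energy above the separated molecules at ωB97M-V/def2-TZVP//B3LYP-D3(BJ)/def2-SVP in the gas phase. The blind forecast of 20.0 kcal/mol for the barrier in electronic energy above the separated molecules at ωB97M-V/def2-TZVP//B3LYP-D3(BJ)/def2-SVP in the gas phase came out 2.6 kcal/mol too high.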